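In `C=C/[CH:4]=[N+:3](/C)[O-:2].C/[CH:6]=[CH:1]/C(F)(F)F>>C=C[C@@H:4]1[N:3](C)[O:2][C@H:6](C)[C@H:1]1C(F)(F)F` two bonds have to be made: C4-C1 and O2-C6. C4 bears the vinyl group, and O2 is bonded to N3, which also carries a methyl group. On the alkene, C1 bears the trifluoromethyl group and C6 bears a methyl group. No drawn bond is lost outright, but C4-N3 drops to a single bond and C1-C6 drops to a single bond. The new ring of the product has five atoms, running C4, N3, O2, C6, C1 and back to C4. On the left N3 is drawn with a formal positive charge and O2 with a formal negative one, and the product carries neither.

The step drawn here, read from left to right, is a 1,3-dipolar cycloaddition of a nitrone to an alkene.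

The structure in question is the exo saddle point, and its reacting atoms form a ring of five atoms. Where was it located? The saddle point and the minima on both sides were optimised at B3LYP-D3(BJ)/def2-SVP in the gas phase. Each other level named below is a single point on those geometries.

How high is the barrier at the level of the geometry itself? What follows is electronic energy at B3LYP-D3(BJ)/def2-SVP in the gas phase, with each barrier counted from the separated molecules, wherever nothing else is named. The step has a barrier that comes to 6.9 kcal/mol in electronic energy above the separated molecules at B3LYP-D3(BJ)/def2-SVP in the gas phase.

What does this saddle point give when the basis set alone is replaced? That level yields a barrier that comes to 6.8 kcal/mol in electronic energy above the separated molecules at B3LYP-D3(BJ)/6-31G(d)//B3LYP-D3(BJ)/def2-SVP in the gas phase.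

And what of the three remaining levels, which share one basis set with each other? The first of them yields a barrier that comes to 11.6 kcal/mol in electronic energy above the separated molecules at PBE0-D3(BJ)/def2-TZVP//B3LYP-D3(BJ)/def2-SVP in the gas phase. The second yields a barrier that comes to 11.2 kcal/mol in electronic energy above the separated molecules at ωB97M-V/def2-TZVP//B3LYP-D3(BJ)/def2-SVP in the gas phase. The third yields a barrier that comes to 14.7 kcal/mol in electronic energy above the separated molecules at ωB97X-D/def2-TZVP//B3LYP-D3(BJ)/def2-SVP in the gas phase.

Now the two ends of the path: what reaction energy belongs to each level? The level of the geometry gives a reaction energy of -25.9 kcal/mol in electronic energy between the separate, relaxed molecules of the two sides at B3LYP-D3(BJ)/def2-SVP in the gas phase. The level with the replaced basis set gives a reaction energy of -27.1 kcal/mol in electronic energy between the separate, relaxed molecules of the two sides at B3LYP-D3(BJ)/6-31G(d)//B3LYP-D3(BJ)/def2-SVP in the gas phase. Of the three levels that share a basis set, the first gives a reaction energy of -26.6 kcal/mol in electronic energy between the separate, relaxed molecules of the two sides at PBE0-D3(BJ)/def2-TZVP//B3LYP-D3(BJ)/def2-SVP in the gas phase. The second gives a reaction energy of -31.6 kcal/mol in electronic energy between the separate, relaxed molecules of the two sides at ωB97M-V/def2-TZVP//B3LYP-D3(BJ)/def2-SVP in the gas phase. The third gives a reaction energy of -26.9 kcal/mol in electronic energy between the separate, relaxed molecules of the two sides at ωB97X-D/def2-TZVP//B3LYP-D3(BJ)/def2-SVP in the gas phase.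

One question remains: how far does each barrier stand from the value at the level of the geometry? The levels come in the sequence used above. For the level with the replaced basis set, set against B3LYP-D3(BJ)/def2-SVP, B3LYP-D3(BJ)/6-31G(d)//B3LYP-D3(BJ)/def2-SVP moves the barrier, counted from the separated molecules, by 0.1 kcal/mol: the two values count as about the same; both barriers are in electronic energy in the gas phase. Turning to the three levels that share a basis set, set against B3LYP-D3(BJ)/def2-SVP, PBE0-D3(BJ)/def2-TZVP//B3LYP-D3(BJ)/def2-SVP raises the barrier, counted from the separated molecules, by 4.7 kcal/mol; both barriers are in electronic energy in the gas phase. Next, set against B3LYP-D3(BJ)/def2-SVP, ωB97M-V/def2-TZVP//B3LYP-D3(BJ)/def2-SVP raises the barrier, counted from the separated molecules, by 4.3 kcal/mol; both barriers are in electronic energy in the gas phase. Finally, set against B3LYP-D3(BJ)/def2-SVP, ωB97X-D/def2-TZVP//B3LYP-D3(BJ)/def2-SVP raises the barrier, counted from the separated molecules, by 7.8 kcal/mol; both barriers are in electronic energy in the gas phase. Endo and exo go by the alkene's methyl group here, and not by its trifluoromethyl group.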